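Start with what you can read off the drawing: `C[S:2][O:6][C@@H:4](C=O)[C:8]#[CH:9]>>C[S@:2]([CH:9]=[C:8]=[CH:4]C=O)=[O:6]`. What sits on the reacting atoms? C4 carries one hydrogen and an aldehyde group, and it is bonded to O6 and to the alkyne carbon C8. The alkyne ends in C9, which bears a hydrogen. S2 holds a methyl group and is singly bonded to O6. The step drawn here, read from left to right, is a [2,3]-sigmatropic rearrangement of a propargylic sulfenate to an allenyl sulfoxide. Which bonds change? C9-S2 forms and C4-O6 breaks. O6-S2 rises to a double bond, C8-C4 rises to a double bond, and C9-C8 goes from triple to double. What is new in the product? You now have an allene running from C9 to C4, with S2 on C9 and the aldehyde group on C4. At the saddle point, the reacting atoms form a ring of five atoms, and the aldehyde group on C4 stands s-cis. Counted from the reactant at its lowest located minimum: electronic energies, gas phase, geometries from B3LYP-D3(BJ)/def2-SVP throughout. 16.6 kcal/mol at B3LYP-D3(BJ)/def2-SVP, 22.7 kcal/mol at ωB97M-V/def2-TZVP: this step's barrier moves by +6.1 kcal/mol between the two. Computed alike, 138 steps of its class show a median move of +1.5 kcal/mol; the middle eight tenths reach from -0.5 kcal/mol to +4.0 kcal/mol: this step lies over the upper end of that span. In size the class's median move, +1.5 kcal/mol, stays under the allowance, so the allowance matters more; for a next step computed alike expect the barrier at ωB97M-V/def2-TZVP within 2.5 kcal/mol of its barrier at B3LYP-D3(BJ)/def2-SVP plus the class's median: eight of ten or more of the steps counted came within the allowance. Left as they are, this step's two barriers are 6.1 kcal/mol apart; the median puts the sum at 18.1 kcal/mol, a distance of 4.6 kcal/mol: outside the allowance. None of the 138 steps counted is this step.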